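In `[OH+]=C([CH:4]=[CH2:2])/[C:5](Cl)=[CH:3]/C(F)(F)F>>OC1=[C:5](Cl)[C@H:3](C(F)(F)F)[CH2:2][CH+:4]1`, how much of the one new bond exists when the cation crosses the saddle point? As drawn, from left to right, this step is a Nazarov cyclisation.

The drawn structures show what has to change. The carbon that bears the protonated oxygen holds two arms. One is a vinyl group, in which C4 is double-bonded to the methylene end C2. In the other, C5 carries the chlorine and is double-bonded to C3, and C3 carries the trifluoromethyl group and a hydrogen. C2-C3 forms between the ends of the two arms, so a ring closes. The product holds a five-membered ring. C2-C4 drops to a single bond, and C5-C3 drops to a single bond as well. In the drawn product, C5 is double-bonded to the carbon that bears the hydroxyl group, that carbon's bond to oxygen has dropped to a single bond, and the formal positive charge stands on C4. The chlorine therefore sits next to one end of the new bond, while the trifluoromethyl group sits directly on that end.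

Several questions are open. How long is the forming bond at the saddle point, and how much of its change has taken place there? What has become of the two double bonds? Does either end of the new bond take up charge on the way? How high is the barrier, and where does the step end?

The bond orders are of Wiberg's kind, in the IAO basis and the charges are IAO charges, at B3LYP-D3(BJ)/def2-SVP. The optimised saddle point has a single imaginary frequency of 351i cm-1. Its geometry shows C2-C3 measuring 2.24 Å at the transition state, and its bonding shows C2-C3 with a bond order of 0.36. In terms of progress, C2-C3 stands at 34% of its change in bond order. The two bonds drawn double appear at this point as C2-C4 with a bond order of 1.46 and C5-C3 with a bond order of 1.42. The saddle point is early, and the path has a single stage. The finished ring has C2-C3 measuring 1.54 Å at the product end of the path.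

Now the charges at the two ends of the new bond. At the methylene end, the calculation places -0.13 e on C2 at the reactant end of the path and -0.14 e on C2 at the transition state. At the end that bears the trifluoromethyl group, it places -0.11 e on C3 at the reactant end of the path and -0.12 e on C3 at the transition state.

That leaves the energies. Unless something else is named, an energy here is an electronic energy at ωB97M-V/def2-TZVP on geometries from B3LYP-D3(BJ)/def2-SVP in the gas phase, and a barrier is counted from the minimum at the reactant end of the path. For the climb to this saddle point, the calculation finds a barrier of 13.3 kcal/mol in electronic energy above the minimum at the reactant end of the path at ωB97M-V/def2-TZVP//B3LYP-D3(BJ)/def2-SVP in the gas phase. The step ends with a -19.9 kcal/mol reaction energy in electronic energy between the minima at the two ends of the path at ωB97M-V/def2-TZVP//B3LYP-D3(BJ)/def2-SVP in the gas phase.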